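Problem. For the rearrangement `CC(C)([C:7](N)=[O:3])[CH:6]([OH:9])[CH3:1]>>CC(C)([C:7](N)([OH:3])[CH3:1])[CH:6]=[O:9]`, state how high the barrier stands and what the reaction energy is. The convention: what follows is electronic energy at B3LYP-D3/TZVP in the gas phase wherever nothing else is named, with each barrier counted from the reactant as the data set optimised it on its own. The RGD1 data set gives the energies, at B3LYP-D3/TZVP; ours, on the set's geometries, are the bond orders and charges, at B3LYP-D3(BJ)/def2-SVP; the set assigned the saddle point to this reaction with a trained classifier, and it reports no path followed from it at a DFT level.

Solution. Begin with the drawn structures. In the reactant `[CH3:1][CH:6]([OH:9])C(C)(C)[C:7](N)=[O:3]`, a quaternary carbon bearing two methyl groups joins two arms. One arm is the amide carbon C7 with its oxygen O3 and an amino group. The other arm is the carbinol carbon C6, which bears the hydroxyl oxygen O9 with H9 and the methyl carbon C1. In the product `[CH3:1][C:7](N)([OH:3])C(C)(C)[CH:6]=[O:9]`, C7 bears the amino group, a hydroxyl group made of O3 and the former H9, and the methyl carbon C1, while C6 and O9 make up an aldehyde group. Four bonds therefore change as drawn: C1-C7 forms, O3-H9 forms, C6-C1 breaks and O9-H9 breaks. Alongside them, C6-O9 rises to a double bond and C7-O3 drops to a single bond. The six reacting atoms C1, C6, O9, H9, O3 and C7 close a ring of six atoms at the transition state, and the product side is one molecule.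

How high should such a saddle point stand? The forecaster reasoned that the six-membered arrangement itself would cost nothing special. It reasoned that the cost should come from the methyl group, whose carbon would be bound to two carbons at once with no group to stabilise it. The forecaster argued that alkyl shifts should be much dearer than hydrogen shifts, because the migrating carbon could not bridge both partners with a spherical orbital. The forecaster also thought that giving up the amide for an aldehyde and a carbon bearing both amino and hydroxyl groups should place the product above the reactant, and that this should raise the saddle point further.

The calculation gives a 71.1 kcal/mol barrier in electronic energy at B3LYP-D3/TZVP in the gas phase (above the reactant as the data set optimised it on its own). On the barrier: the blind forecast of 75.0 kcal/mol for the barrier in electronic energy at B3LYP-D3/TZVP in the gas phase (above the reactant as the data set optimised it on its own) was 3.9 kcal/mol too high. For the balance of the two sides the calculation gives a reaction energy of 19.3 kcal/mol in electronic energy at B3LYP-D3/TZVP in the gas phase (between the molecules of the two sides, each as the data set optimised it on its own). For the back reaction it gives a reverse barrier in electronic energy at B3LYP-D3/TZVP in the gas phase (above the product as the data set optimised it on its own) that comes to 51.8 kcal/mol.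

Where does the proton sit at the saddle point? The forecaster expected H9 to lie roughly in the middle between the two oxygens, slightly on the side of O3. It reasoned that O3 should become more basic as the methyl group adds to C7.

The calculated saddle point has O3-H9 measuring 1.01 Å at the transition state and O9-H9 measuring 1.64 Å. On the forming bond to the proton: the forecast of 1.15 Å for O3-H9 was 0.14 Å too long, which counts as a hit. On the breaking bond to the proton: the forecast of 1.28 Å for O9-H9 was 0.36 Å too short.

How far has each bond come? A word on terms: by bond order is meant the Wiberg bond order in the IAO basis, by charge the IAO charge, at B3LYP-D3(BJ)/def2-SVP on the data set's geometries. For the proton, O3-H9 stands at 83% of its change in bond order at the transition state, and O9-H9 stands at 85% of its change in bond order. For the methyl carbon, the saddle point shows C1-C7 measuring 2.29 Å and C6-C1 measuring 2.24 Å. In terms of progress, C1-C7 stands at 33% of its change in bond order, and C6-C1 stands at 64% of its change in bond order. Setting the proton against the methyl group: O3-H9 is further along than C1-C7 at the transition state, and at the transition state, C6-C1 is less advanced than O9-H9. The methyl carbon between its two partners carries -0.61 e on C1 at the transition state. As to the position overall, the saddle point is late, and the calculation gives a synchronicity of 0.82 at the transition state.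

Answer: a barrier of 71.1 kcal/mol in electronic energy at B3LYP-D3/TZVP in the gas phase (above the reactant as the data set optimised it on its own); a reaction energy of 19.3 kcal/mol in electronic energy at B3LYP-D3/TZVP in the gas phase (between the molecules of the two sides, each as the data set optimised it on its own).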